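`CO[C:2](C(=[OH+])[C:5](F)=[CH2:8])=[CH2:6]`

The bonds to make and break all sit at C8, C6, C5 and C2 in this reaction: `CO[C:2](C(=[OH+])[C:5](F)=[CH2:8])=[CH2:6]>>CO[C:2]1=C(O)[C+:5](F)[CH2:8][CH2:6]1`. As drawn, from left to right, this step is a Nazarov cyclisation. Note to self, the list of changes: C8-C6 is the new bond, joining the two methylene ends of the chain. C8-C5 drops to a single bond. C2-C6 drops to a single bond. No pair of atoms comes apart here, so the list holds one bond that forms and none that breaks.

Now the reactant, `[CH2:8]=[C:5](F)C(=[OH+])[C:2](=[CH2:6])OC`. It is a cation built on an open chain of five carbons, in the order C6, C2, the unlabelled central carbon, C5, C8. There is a carbon-carbon double bond at each end of the chain, and the central carbon carries a protonated carbonyl group, which is where the formal positive charge stands as drawn. The central carbon has no hydrogen. The two inner alkene carbons differ: C2 bears a methoxy group and C5 bears a fluorine. C6 and C8 are plain methylene carbons with no substituent beyond their two hydrogens.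

The product, `CO[C:2]1=C(O)[C+:5](F)[CH2:8][CH2:6]1`, is a five-membered ring of C2, the central carbon, C5, C8 and C6. What is new in it: C2 now has its double bond to the central carbon, that carbon bears a hydroxyl group, and the formal positive charge stands on C5, which still holds its fluorine. Both sides of the reaction carry one positive charge.

Counted from the reactant at its lowest located minimum: electronic energies, gas phase, geometries from B3LYP-D3(BJ)/def2-SVP throughout. This step's barrier reads 21.1 kcal/mol at B3LYP-D3(BJ)/def2-SVP and 18.9 kcal/mol at B3LYP-D3(BJ)/def2-TZVP, a move by -2.2 kcal/mol. In its class, 73 steps computed alike, the same change comes to -0.4 kcal/mol in the median and to between -1.4 kcal/mol and +0.2 kcal/mol in eight of ten: this step lies under the lower end of that span. Between B3LYP-D3(BJ)/def2-SVP and B3LYP-D3(BJ)/def2-TZVP the class's median move is small, -0.4 kcal/mol: on a next step of this class computed alike it is the allowance that counts: 1.0 kcal/mol around the barrier at B3LYP-D3(BJ)/def2-SVP with the median added, as in eight of ten or more of these steps. This step's own sum, 20.7 kcal/mol, misses its barrier at B3LYP-D3(BJ)/def2-TZVP by 1.8 kcal/mol: more than the allowance; taken as it is, the barrier at B3LYP-D3(BJ)/def2-SVP misses that at B3LYP-D3(BJ)/def2-TZVP by 2.2 kcal/mol; this step is one of the 73 steps counted.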